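What would someone think on seeing only the two structures? The forecaster thought of a rearrangement in which a three-membered ring opens and a carbon group shifts from one ring carbon to its neighbour. The reactant is `C=N[C:6]1([C:2](=C)C)[O:8][CH:7]1O` and the product is `C=N[C:6](=[O:8])[CH:7](O)[C:2](=C)C`.

What can be read off the drawings? In the reactant C6, C7 and O8 make up a three-membered ring. C6 also bears the isopropenyl group through C2, and a nitrogen that is doubly bonded to a methylene group. C7 bears a hydroxyl group. Two bonds break, C6-C2 and C7-O8. One bond, C7-C2, forms. In the product C6-O8 is drawn as a carbonyl group, and the isopropenyl group stands on C7. The four reacting atoms, C2, C6, C7 and O8, form a ring of four at the transition state.

What did the forecaster make of the substituents? The forecaster reasoned that positive character would build at C7 as the oxygen departs. It thought that the hydroxyl group would feed a lone pair into that carbon, so that the ring could open with no acid at hand. The forecaster pictured the isopropenyl group as a bridge between C6 and C7, with its double bond expected to spread the positive charge. The forecaster assumed that the nitrogen on C6 would help the new carbonyl group and would make C6 ready to give up C2.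

What shape of transition state did that suggest? The forecaster argued that a large driving force and a bridging group should give a central transition state. It expected the carbon-oxygen bond of the ring to be clearly stretched but not gone, and it expected the bond from C6 to the migrating carbon to be lengthened to a similar degree.

And the barrier? The forecaster reasoned that a neutral rearrangement with no catalyst would demand much reorganisation. It thought that the three helping groups should bring the barrier below that of a bare ring of this kind.

What does the geometry of the saddle point look like? The calculation gives 1.63 Å for C6-C2 and 2.27 Å for C7-O8 and 2.17 Å for C7-C2 at the transition state.

How far has each bond changed there? A word on terms comes before the figures: charges are IAO charges and bond orders are Wiberg bond orders in the IAO basis, at B3LYP-D3(BJ)/def2-SVP on the data set's geometries. The calculation gives a bond order of 0.74 for C6-C2 at the transition state and a bond order of 0.18 for C7-O8. For the other two bonds it gives a bond order of 0.21 for C7-C2 and a bond order of 1.25 for C6-O8. On the shares of change: C6-C2 stands at 25% of its change in bond order, and C7-O8 stands at 87% of its change in bond order. For the new bond, C7-C2 stands at 21% of its change in bond order. On the average, the three forming and breaking bonds have made 44% of their change in bond order on average.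

Where does the charge sit? The calculation finds C7 with a charge of 0.24 e and O8 with a charge of -0.70 e.

How are the energies counted? Here, unless something else is named, an energy here is an electronic energy at B3LYP-D3/TZVP in the gas phase, and a barrier is counted from the reactant as the data set optimised it on its own. The RGD1 data set reports no path followed from this saddle point at a DFT level; it assigned the saddle point to this reaction with a trained classifier; the energies, at B3LYP-D3/TZVP, are the set's own, and the bond orders and charges are ours, at B3LYP-D3(BJ)/def2-SVP on the set's geometries. The data set lists this step in the opposite direction: the side told here as the reactant is the one that it lists as the product, and the barrier told here is counted from the data set's own energies of the saddle point and of that side.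

How high is the barrier? The calculation gives a barrier in electronic energy at B3LYP-D3/TZVP in the gas phase (above the reactant as the data set optimised it on its own) that comes to 44.0 kcal/mol.

What separates the two sides? The calculation gives a reaction energy of -25.3 kcal/mol in electronic energy at B3LYP-D3/TZVP in the gas phase (between the molecules of the two sides, each as the data set optimised it on its own).

What does the way back cost? The calculation gives a reverse barrier of 69.3 kcal/mol in electronic energy at B3LYP-D3/TZVP in the gas phase (above the product as the data set optimised it on its own).

What became of the forecast, item by item? On the barrier: the blind forecast of 32.0 kcal/mol for the barrier in electronic energy at B3LYP-D3/TZVP in the gas phase (above the reactant as the data set optimised it on its own) lies 12.0 kcal/mol under the calculated value.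

On the position of the transition state: the blind forecast that the transition state would be central holds: this is a central transition state.

On the bond to the migrating carbon: the blind forecast of 1.95 Å for C6-C2 at the transition state is 0.32 Å longer than the calculated value.

On the ring bond to oxygen: the forecast of 2.05 Å for C7-O8 is 0.22 Å shorter than the calculated value.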